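The two molecules are easily told apart: partner A is `[O-:8][N+:5]#[C:4]Cl`, which bears C4, N5 and O8, and partner B is `CC(=O)O[C:9]1=[CH:1]CCCC1`, which bears C1 and C9. In partner A a chlorine atom sits on C4, which is drawn with a triple bond to the positively charged N5, and N5 carries the negatively charged O8. In partner B the double bond C1-C9 lies inside a six-membered carbon ring. C9 bears the oxygen atom of an acetate ester group and has no hydrogen, while C1 bears one hydrogen. To reach the product `CC(=O)O[C@:9]12CCCC[C@H:1]1[C:4](Cl)=[N:5][O:8]2`, C4-C1 forms and O8-C9 forms. The drawn structures also show that C4-N5 drops to a double bond and that C1-C9 drops to a single bond. A new five-membered ring is thereby fused to the carbocycle.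

The forecaster reasoned that C4 should be the electrophilic end of partner A, made more so by its chlorine, and that O8 should be the nucleophilic end. It reasoned that the acetoxy group on C9 would push electron density toward C1. From this pairing the forecaster expected the carbon-carbon bond to run ahead of the carbon-oxygen bond, with the clearly shorter distance at the saddle point. For the barrier the forecaster argued that the full substitution at C9 should add a cost, while the polarisation would take some of it away.

How close have the partners come at the saddle point? The optimised structure has C4-C1 at 2.22 Å and O8-C9 at 2.52 Å at the transition state, the reacting atoms forming a ring of five. For the carbon-carbon contact, the forecast of 2.15 Å for C4-C1 was 0.07 Å too short, which counts as a hit. The forecast of 2.45 Å for O8-C9 was 0.07 Å too short, which counts as a hit. To ask how far each bond has come, a convention is needed: by bond order is meant the Wiberg bond order in the IAO basis, by charge the IAO charge, at B3LYP-D3(BJ)/def2-SVP. On that measure C4-C1 stands at 27% of its change in bond order at the transition state, and O8-C9 stands at 16% of its change in bond order. Followed over the whole path, along the path O8-C9 lags behind C4-C1. As to the ranking at the saddle point itself, the blind forecast that C4-C1 would be further along than O8-C9 at the transition state has the numbers leaning in its favour: they put C4-C1 ahead, though not by enough on every measure for a firm call. In its position between the two ends, this is an early transition state.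

What remains is the height of the climb and the place where the step ends. For the energies, the level is ωB97M-V/def2-TZVP//B3LYP-D3(BJ)/def2-SVP in the gas phase and the energies are given in electronic energy, unless something else is named; a barrier is counted from the complex of the two partners. The calculation finds a barrier of 16.1 kcal/mol in electronic energy above the complex of the two partners at ωB97M-V/def2-TZVP//B3LYP-D3(BJ)/def2-SVP in the gas phase. Against this value, the blind forecast of 14.0 kcal/mol for the barrier in electronic energy above the complex of the two partners at ωB97M-V/def2-TZVP//B3LYP-D3(BJ)/def2-SVP in the gas phase was 2.1 kcal/mol too low. The step closes with a reaction energy of -59.2 kcal/mol in electronic energy between the minima at the two ends of the path at ωB97M-V/def2-TZVP//B3LYP-D3(BJ)/def2-SVP in the gas phase.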